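A: Look at the drawing `CC[C@@H](O)[CH2:5][C:1]#[N:9]>>CC[C@@H](O)[CH2:5][N+:9]#[C-:1]`. The methylene carbon C5 carries the cyano group through C1. In the product it carries the same two atoms through N9. C5-C1 breaks and C5-N9 forms, while C1 and N9 stay joined to one another. Which other reactions change the same two bonds?

B: Before that, what does the rest of the molecule do?

A: As drawn, nothing. The ethyl group, the stereocentre and its hydroxyl group appear unchanged in `CC[C@@H](O)[CH2:5][C:1]#[N:9]` and in `[C-:1]#[N+:9][CH2:5][C@H](O)CC`. The reacting atoms C5, C1 and N9 form a ring of three atoms at the transition state.

B: Then the comparison set. What makes it one set, and how many entries does it count?

A: Here is the definition, then the count.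

The class is defined by the bonds that form and break (C5-N9 forms, and C5-C1 breaks), by one reactant molecule and by the data set of Grambow, Pattanaik and Green, computed anew at B3LYP-D3(BJ)/def2-SVP; nothing else is shared by rule. The numbers of the class are counted over 49 of the reactions of this class from the data set of Grambow, Pattanaik and Green that we have computed anew, drawn by lot, each with a path of our own that joins its two ends.

B: A median over such a set is only useful if I know how well it serves its own entries. But give me the conventions for the energies beforehand.

A: For what comes now, the level is ωB97M-V/def2-TZVP//B3LYP-D3(BJ)/def2-SVP in the gas phase and the energies are given in electronic energy, unless something else is named; a barrier is counted from the minimum at the reactant end of the path. The test of the card on itself yields a mean absolute error of 6.3 kcal/mol for the card's own estimate of the barrier in electronic energy (the median of the other members), each member left out in turn.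

B: And how often does it land close?

A: By the same count, for 45% of the members the left-out estimate lies within two kcal/mol of the calculated barrier.

B: Good. Now the anchor itself. How high is it, and where does the bottom of the spread lie?

A: The set has a median barrier of the class of 58.4 kcal/mol in electronic energy above the minimum at the reactant end of the path. Toward the bottom of the spread stands a 10th-percentile barrier of the class of 50.4 kcal/mol.

B: That median is not this reaction's barrier. What does the card say for our hydroxy nitrile?

A: For this reaction, the class card's estimate of 58.4 kcal/mol for the barrier in electronic energy above the minimum at the reactant end of the path at ωB97M-V/def2-TZVP//B3LYP-D3(BJ)/def2-SVP in the gas phase, made without this reaction, came out 0.9 kcal/mol too low.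

B: So the case's own number is next. What height does the saddle point have?

A: The path computed for this molecule has a barrier of 59.3 kcal/mol in electronic energy above the minimum at the reactant end of the path at ωB97M-V/def2-TZVP//B3LYP-D3(BJ)/def2-SVP in the gas phase.

B: And where does the isocyanide end up relative to the nitrile?

A: Its own path closes with a reaction energy of 20.9 kcal/mol in electronic energy between the minima at the two ends of the path at ωB97M-V/def2-TZVP//B3LYP-D3(BJ)/def2-SVP in the gas phase. Beside it, the set shows a median reaction energy of the class of 20.3 kcal/mol in electronic energy.

B: Where along the path does the saddle point sit?

A: In the calculation, the transition state is central.

B: Now the three-atom ring. How long do the two bonds to C5 get across the set?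

A: The top of the spread is marked by a 90th-percentile C5-N9 length of 2.04 Å at the transition states of the class and by a 90th-percentile C5-C1 length of 2.01 Å.

B: And the card's values for this molecule, bond by bond?

A: For the bond to nitrogen, the class card's estimate of 1.85 Å for C5-N9 at the transition state, made without this reaction, came out 0.02 Å too long. For the bond to carbon, the class card's estimate of 1.80 Å for C5-C1 at the transition state, made without this reaction, came out 0.01 Å too long.

B: Then state the optimised geometry itself, so that the two distances stand side by side.

A: The optimised saddle point has 1.83 Å for C5-N9 and 1.79 Å for C5-C1 at the transition state.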